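`c1(Oc2cc([S:3][CH:5]3[CH2:4][CH2:2][O:7][CH2:6][CH2:1]3)cnc2NC(=O)NC)cccnc1C`

You asked what the oxygen ring on this sulfur does, and the place to begin is its neighbours: S3 hangs on C5, and beyond S3 lies a pyridine ring that carries a methylurea chain and, through an ether oxygen, a second pyridine bearing a methyl group. Here is the whole molecule: `c1(Oc2cc([S:3][CH:5]3[CH2:4][CH2:2][O:7][CH2:6][CH2:1]3)cnc2NC(=O)NC)cccnc1C`. The step is a tetrahydropyran ring leaving its chair. The moving atoms are C4-C2-O7-C6-C1-C5, which is the entire saturated ring, with O7 directly across from C5. C1 and C4 flank C5, C2 and C6 flank O7, and every ring carbon other than C5 carries only hydrogens. S3 is therefore the lone substituent on the moving part, and the aromatic portion rides along behind it. OrbMol v2 (a neural network potential) yielded the energies and geometries. Look at the drawing again and notice what it leaves open. Which way does S3 point from C5 at the start? What shape does the ring reach at the end of this step? How deep is the puckering along the way? What does the passage cost, and where does the end sit in energy? Take the shape first. S3 on C5 is equatorial in the starting chair. From the chair the ring passes to a twist-boat. In the chair the ring's puckering amplitude is 0.57 Å, at the saddle point 0.59 Å, in the twist-boat 0.78 Å. Throughout the motion every bond stays in place, and the ring atoms simply move relative to each other. The potential approximates ωB97M-V/def2-TZVPD. Now turn to the energies. The zero is the starting minimum, in gas-phase electronic energy. The ring passes through a saddle point 10.5 kcal/mol above the start. The path started from a single starting conformer. The end lies 5.4 kcal/mol above the start. From its end point, the ring pays 5.1 kcal/mol for the reverse step. The step stops short of the inverted chair, which was not computed.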